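The forecaster could see the two drawn structures, the list of bonds that change, and the method to be used; no energy, no length and no bond order was in view. The starting material is `C#CC(O)NC(C)=O` and the product is `C#CC(C)(O)NC=O`. With labels the step reads `C#[C:3][CH:1]([OH:8])[NH:4][C:5](C)=[O:10]>>C#[C:3][C:5](C)([OH:10])[NH:4][CH:1]=[O:8]`. The ethynyl group hangs on C1 by its carbon C3. C1 also carries the hydroxyl group, O8 with H8, and is joined through N4 to the acetyl carbon C5, whose oxygen is O10. In the product C3 sits on C5 and the former H8 sits on O10. C1-C3 breaks and C5-C3 forms. O8-H8 breaks and O10-H8 forms. C1 is left as a formyl carbon.

The forecaster pictured the ethynyl group bridging C1 and C5 across N4 while the proton crossed from one oxygen to the other. It reasoned that a linear alkynyl group should migrate poorly, because its carbon could not easily span both carbons at once. The forecaster thought that the lone pair on N4 would give some help to the carbon receiving the alkyne, but that the arrangement would stay awkward. The barrier was therefore expected to lie above that of a simple proton shift. The forecaster argued that both sides are the same type of compound and should be close in energy. From that it inferred that C3 would sit roughly evenly between C1 and C5, with both bonds to C3 stretched by like amounts. The transition state was accordingly expected to fall in the middle region of the path.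

Now to the computed saddle point, where the reacting atoms form a ring of six atoms. The bond that has to let go starts with C1-C3 measuring 1.48 Å at the reactant end of the path, and the optimised saddle point has C1-C3 measuring 2.24 Å at the transition state. On this breaking bond, the forecast of 2.15 Å for C1-C3 is 0.09 Å shorter than the calculated value and counts as a hit. The new bond to the acetyl carbon appears with C5-C3 measuring 2.36 Å, on its way to C5-C3 measuring 1.49 Å at the product end of the path. The blind forecast of 2.20 Å for C5-C3 at the transition state is 0.16 Å shorter than the calculated value.

How much bonding is there at these distances? A word on definitions: the bond orders are of Wiberg's kind, in the IAO basis and the charges are IAO charges, at B3LYP-D3(BJ)/def2-SVP. For the carbon shift, C1-C3 stands at 71% of its change in bond order at the transition state, while C5-C3 stands at 18% of its change in bond order. For the proton, O8-H8 stands at 83% of its change in bond order and O10-H8 stands at 81% of its change in bond order. Over the whole set, on average the four forming and breaking bonds stand at 63% of their change in bond order. As to where the saddle point lies on the path, the blind forecast that the transition state would be central does not hold: the transition state is late.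

That leaves the energies, and for these the level is M06-2X/def2-TZVP//B3LYP-D3(BJ)/def2-SVP in the gas phase and the energies are given in electronic energy, unless something else is named; a barrier is counted from the minimum at the reactant end of the path. The two ends are separated by a 1.7 kcal/mol reaction energy in electronic energy between the minima at the two ends of the path at M06-2X/def2-TZVP//B3LYP-D3(BJ)/def2-SVP in the gas phase. The climb to the saddle point comes out as a barrier of 69.9 kcal/mol in electronic energy above the minimum at the reactant end of the path at M06-2X/def2-TZVP//B3LYP-D3(BJ)/def2-SVP in the gas phase. For that height, the blind forecast of 45.0 kcal/mol for the barrier in electronic energy above the minimum at the reactant end of the path at M06-2X/def2-TZVP//B3LYP-D3(BJ)/def2-SVP in the gas phase lies 24.9 kcal/mol under the calculated value.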